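I start with the ring in which the bonds change. I need the step in front of me, as drawn: `FC(F)(F)[C:8]#[N+:4][O-:2].C[N:6]=[CH2:1]>>C[N:6]1[C:8](C(F)(F)F)=[N:4][O:2][CH2:1]1`. At the saddle point, the reacting atoms C8, N4, O2, C1 and N6 form a ring of five atoms.

As drawn, from left to right, this step is a 1,3-dipolar cycloaddition of a nitrile oxide to an imine.

Now I read the structures. C8 carries the trifluoromethyl group and is triple-bonded to N4. N4 carries O2, and O2 bears the negative charge. N6 carries a methyl group and is double-bonded to C1, a methylene end. Two bonds form: C8-N6 and O2-C1. C8-N4 is drawn triple on the left and double on the right. N6-C1 drops to a single bond.

I fix the structures next. The saddle point and the minima on both sides were optimised at B3LYP-D3(BJ)/def2-SVP. Every other level is a single point on those structures. Two questions are open. How high is the saddle point? How far does that number differ from level to level?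

I settle the convention now: unless the sentence names something else, read every energy as electronic energy at B3LYP-D3(BJ)/def2-SVP in the gas phase and every barrier as measured from the separated molecules.

I begin with the level of the geometry, where the calculation has a barrier that comes to 4.0 kcal/mol in electronic energy above the separated molecules at B3LYP-D3(BJ)/def2-SVP in the gas phase. The first single point brings a barrier that comes to 7.0 kcal/mol in electronic energy above the separated molecules at ωB97X-D/def2-SVP//B3LYP-D3(BJ)/def2-SVP in the gas phase. The second single point brings a barrier that comes to 8.7 kcal/mol in electronic energy above the separated molecules at ωB97M-V/def2-TZVP//B3LYP-D3(BJ)/def2-SVP in the gas phase.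

Now I turn to the two ends of the path. How far does the reaction energy differ from level to level? I keep the same order. The level of the geometry has a -45.3 kcal/mol reaction energy in electronic energy between the separate, relaxed molecules of the two sides at B3LYP-D3(BJ)/def2-SVP in the gas phase. The first single point brings a -51.8 kcal/mol reaction energy in electronic energy between the separate, relaxed molecules of the two sides at ωB97X-D/def2-SVP//B3LYP-D3(BJ)/def2-SVP in the gas phase. The second single point brings a -50.5 kcal/mol reaction energy in electronic energy between the separate, relaxed molecules of the two sides at ωB97M-V/def2-TZVP//B3LYP-D3(BJ)/def2-SVP in the gas phase.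

I go back to the barrier and set each single point against the geometry's own level. I take the first one: with B3LYP-D3(BJ)/def2-SVP as the reference, ωB97X-D/def2-SVP//B3LYP-D3(BJ)/def2-SVP gives a barrier, counted from the separated molecules, that is 3.0 kcal/mol higher, in electronic energy in the gas phase. I take the second one: with B3LYP-D3(BJ)/def2-SVP as the reference, ωB97M-V/def2-TZVP//B3LYP-D3(BJ)/def2-SVP gives a barrier, counted from the separated molecules, that is 4.7 kcal/mol higher, in electronic energy in the gas phase.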